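Start with what the forecaster could see, and what it could not. It had the structures, the bonds that change, the level, the medium and the question, and you get the same view of the reaction: `CC[CH:5]=[C:4]=O.CCC(C)=[C:6]=[O:8]>>CC/C(C)=[C:6]1/[C@@H:5](CC)[C:4](=O)[O:8]1`. It saw none of the calculation's numbers.

As drawn, from left to right, this step is a [2+2] cycloaddition of two ketenes to a 4-alkylidene beta-lactone (the diketene type). Partner A is `CC[CH:5]=[C:4]=O`, which bears C4 and C5, and partner B is `CCC(C)=[C:6]=[O:8]`, which bears C6 and O8.

Now read the drawing. C5 carries an ethyl group, and C4 carries its carbonyl oxygen. C6 carries O8, and the carbon beside C6 bears a methyl and an ethyl group. Two bonds form, C5-C6 and C4-O8. The drawn product holds a four-membered ring.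

What would you guess from that alone? The forecaster reasoned that C5 should attack C6 as a nucleophile, with C6 the electrophilic central carbon of partner B. It reasoned that O8 should then be delivered to C4, and that C5-C6 should lead in a single, strongly asynchronous transition state. The forecaster expected C5-C6 to be formed in good part at that point and C4-O8 to be still long. The forecaster judged that the ethyl group on C5 should help by raising the nucleophilicity of that carbon. It expected the methyl and ethyl groups beside C6 to make partner B a poorer electrophile, and it reasoned that the approach of C5 should cost more for that reason. The forecaster concluded that this cost should weigh on the barrier. The forecaster judged that one bond fairly advanced and the other barely begun should make the transition state central.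

Now turn to the calculation. Begin with the saddle point, which has a single imaginary frequency of 228i cm-1. Unless something else is named, an energy here is an electronic energy at M06-2X/def2-TZVP on geometries from B3LYP-D3(BJ)/def2-SVP in the gas phase, and a barrier is counted from the complex of the two partners.

How high is the climb? The calculation gives a barrier of 24.4 kcal/mol in electronic energy above the complex of the two partners at M06-2X/def2-TZVP//B3LYP-D3(BJ)/def2-SVP in the gas phase. The blind forecast of 28.0 kcal/mol for the barrier in electronic energy above the complex of the two partners at M06-2X/def2-TZVP//B3LYP-D3(BJ)/def2-SVP in the gas phase lies 3.6 kcal/mol over the calculated value.

Across the whole step you get a reaction energy of -29.0 kcal/mol in electronic energy between the minima at the two ends of the path at M06-2X/def2-TZVP//B3LYP-D3(BJ)/def2-SVP in the gas phase.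

What about the carbon-carbon bond that forms? The optimised structure has C5-C6 at 1.60 Å at the transition state. The forecast of 2.05 Å for C5-C6 is 0.45 Å longer than the calculated value.

And the carbon-oxygen bond? The same structure has C4-O8 at 2.44 Å. The forecast of 2.45 Å for C4-O8 is 0.01 Å longer than the calculated value and counts as a hit.

The finished bonds come out as C5-C6 at 1.51 Å at the product end of the path and C4-O8 at 1.38 Å.

Next come the frontier orbitals of the two partners. The gap from the HOMO of partner A to the LUMO of partner B at B3LYP-D3(BJ)/def2-SVP, 5.5 eV, is larger than the gap from the HOMO of partner B to the LUMO of partner A at B3LYP-D3(BJ)/def2-SVP, 4.9 eV.

Bond orders are Wiberg bond orders in the IAO basis and charges are IAO charges, at B3LYP-D3(BJ)/def2-SVP.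

How much charge moves between the partners? Partner A has given up 0.44 e of charge at the transition state, and partner B has taken up 0.44 e of charge at the transition state. On single atoms, the pair for O8 is O8 with a charge of -0.30 e at the reactant end of the path and O8 with a charge of -0.58 e at the transition state. The pair for C5 is C5 with a charge of -0.36 e at the reactant end of the path and C5 with a charge of -0.16 e at the transition state.

How far have the two forming bonds come? Their bond orders give C5-C6 with a bond order of 0.78 and C4-O8 with a bond order of 0.15. Inside the partners, the two original bonds show C5-C4 with a bond order of 1.14 and C6-O8 with a bond order of 1.38. C5-C6 has covered 79% of the way to its product bond order, and C4-O8 has covered 14% of the way to its product bond order. The two forming bonds have made 46% of their change in bond order on average. The calculation assigns the two bonds a synchronicity of 0.31 at the transition state.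

That leaves the position of the saddle point along the path: the blind forecast that the transition state would be central holds: this is a central transition state.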